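`C[Se:5]C1CC1.Clc1ccc([C:7](=[O:3])[O:8][OH:4])cc1`

Se5-O4 and H4-O3 have to be made, and O4-H4 and O4-O8 have to be broken, in this reaction: `C[Se:5]C1CC1.Clc1ccc([C:7](=[O:3])[O:8][OH:4])cc1>>C[Se@:5](C1CC1)=[O:4].Clc1ccc([C:7]([OH:3])=[O:8])cc1`. As drawn, from left to right, this step is an oxidation of a selenide to the selenoxide by a peracid. On the left stand two molecules. The selenide `C[Se:5]C1CC1` is methyl cyclopropyl selenide; its reacting atom is Se5, which carries no oxygen as drawn. The peracid `[O:3]=[C:7]([O:8][OH:4])c1ccc(Cl)cc1` is para-chloroperbenzoic acid. Its working end is the carbonyl carbon C7, double-bonded to O3 and single-bonded to O8, with the peroxide chain running on from O8 to O4 and ending in H4. On the right stand two molecules as well: the selenoxide `C[Se@@:5](=[O:4])C1CC1`, which is methyl cyclopropyl selenoxide, and the carboxylic acid `[O:8]=[C:7]([OH:3])c1ccc(Cl)cc1`, which is para-chlorobenzoic acid. O4 is the atom that changes molecules: it starts on the peracid, bonded to O8 and H4, and ends on selenium, with Se5-O4 drawn as a double bond. The product structure is written with one definite configuration at Se5, which makes that atom a drawn stereocentre. H4 crosses from O4 to O3, and O3 starts as the carbonyl oxygen of the peracid and ends as the hydroxyl oxygen of the acid. C7-O3 drops to a single bond. O8-C7 rises to a double bond, and O8, the inner peroxide oxygen, ends as the carbonyl oxygen of the acid. The class is one in which two molecules become two others; a single level serves throughout, B3LYP-D3(BJ)/def2-SVP in the gas phase, for geometries and harmonic frequencies too; a reaction energy here is the product side's energy less the reactant side's, taken between the separate, relaxed molecules of the two sides. This step's reaction energy: -27.8 kcal/mol in electronic energy, -28.0 kcal/mol with zero-point energy; the correction is -0.2 kcal/mol. Zero-point energy is what vibrations hold even at absolute zero: the correction is the product side's zero-point energy less the reactant side's. Over 2,488 computed steps of every class in which two molecules become two others (up to 24 non-hydrogen atoms), the corrections have their median at +1.2 kcal/mol; -0.2 kcal/mol to +1.8 kcal/mol holds four in five; a step of an unknown class can go by the rule by the count of molecules: its electronic reaction energy alone, with a margin of 1.8 kcal/mol. A step run backwards has the opposite correction, though, so that estimate holds only for steps like those counted. Narrowed to this class (48 counted steps) the median correction is -0.3 kcal/mol and four in five fall between -0.5 kcal/mol and -0.1 kcal/mol; the step told here stands inside that range. On a further step of the class the estimate of the reaction energy with zero-point energy is its electronic reaction energy less 0.3 kcal/mol, with a margin of 0.2 kcal/mol, and at least four in five of the counted corrections lie that near the median; both margins are on the correction between the two kinds of energy, neither on the level's own error; a class whose margin is over half of its median (0.2 kcal/mol on 0.3 kcal/mol) settles the correction's sign in four cases of five and leaves its size between -0.5 kcal/mol and -0.1 kcal/mol: the sign carries over, the amount does not. Worked on this step, the rule by the count of molecules keeps -27.8 kcal/mol; the calculation has -28.0 kcal/mol; the two lie 0.2 kcal/mol apart, inside the count's margin of 1.8 kcal/mol. Worked with the class's median, -27.8 kcal/mol less 0.3 kcal/mol comes to -28.1 kcal/mol, which lies 0.1 kcal/mol from the computed -28.0 kcal/mol, inside the class's margin of 0.2 kcal/mol; the nearer estimate is the class's.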